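`C[C:8]([CH3:7])=[C:9](C)[CH-:2][N+:10]#[C:1]C#N>>C[C:8](=[CH2:7])/[C:9](C)=[CH:2]\[N:10]=[CH:1]\C#N`

`CCC[C:1]#[N+:10][CH-:2][C:9](C)=[C:8](C)[CH3:7]>>CCC/[CH:1]=[N:10]/[CH:2]=[C:9](/C)[C:8](C)=[CH2:7]`

The two reactions drawn here belong to one class: read from left to right, each is a [1,6] shift of hydrogen from a methyl group, cis to the dipole on the far carbon of the vinyl group, to the nitrile carbon of a C-vinyl nitrile ylide, giving a 2-azatriene.

Common to the cyano member and the propyl member is a reacting frame of the atoms C7, C8, C9, C2, N10 and C1. In both reactants a double bond joins C8 and C9. C8 carries the methyl carbon C7 and a second methyl group, and C9 carries a methyl group and is bonded to C2. C2 bears one hydrogen and the formal negative charge, and N10 bears the formal positive charge and stands between C2 and C1. H7 is one of the hydrogens on C7. In both reactions the H7-C1 bond forms and the H7-C7 bond breaks. C7-C8 rises to a double bond, C9-C2 rises to a double bond, and C8-C9 drops to a single bond. The one group that differs is the substituent on C1: a cyano group in the cyano member, a propyl group in the propyl member. It stands directly on the atom at which the new bond to H7 forms. Each product is a neutral open chain with three double bonds, the carbon-nitrogen triple bond of the reactant being drawn there as a double bond, and C1 carries the former H7 beside the varied group.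

The two barriers have the same kind of zero: the reactant at its lowest located minimum; no lower barrier is named where the two lie within 1.0 kcal/mol; the numbers compared are electronic energies in the gas phase; the energies at both levels rest on the geometries optimised at B3LYP-D3(BJ)/def2-SVP. At M06-2X/def2-TZVP the calculation gives 17.5 kcal/mol for the cyano member and 14.8 kcal/mol for the propyl member: the two lie 2.7 kcal/mol apart, and the propyl member has the lower barrier. The cyano member's barrier stands at 16.6 kcal/mol and the propyl member's at 13.7 kcal/mol at ωB97M-V/def2-TZVP; between the two lies a gap of 2.9 kcal/mol, the propyl member being the lower. From M06-2X/def2-TZVP to ωB97M-V/def2-TZVP the cyano member's barrier moves by -0.9 kcal/mol and the propyl member's by -1.1 kcal/mol; with its sign, as the propyl member's barrier less the cyano member's, the gap reads -2.7 kcal/mol and then -2.9 kcal/mol: a move of 0.2 kcal/mol. Among 123 counted pairs that 113 reactions of the class form, 0.9 kcal/mol is the median size of a barrier's move and 0.1 kcal/mol that of a gap's; eight of ten gaps move by 0.4 kcal/mol or less; taken over the 40 pairs whose gap is called at M06-2X/def2-TZVP: the same order at ωB97M-V/def2-TZVP in 38, the other order in none, too close to call in 2; this pair is one of those counted. With a further pair of the class in view, the gap at ωB97M-V/def2-TZVP is estimated as the gap at M06-2X/def2-TZVP, plus or minus 0.4 kcal/mol in eight cases of ten; the barriers themselves move at least twice as far: 0.9 kcal/mol in the median against 0.1 kcal/mol; what is counted is what the change of level does to a pair's gap, not the error of either level. Here the gap moves by 0.2 kcal/mol, which is within the allowance of 0.4 kcal/mol; the pair's order holds: the propyl member has the lower barrier at M06-2X/def2-TZVP and at ωB97M-V/def2-TZVP.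

How often such an estimate holds was counted on some computed cases of the class; for further cases it may hold less often.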